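Here is what the forecaster saw: `N1(CCOCC1)C(N/N=C(\C)[c:10]1[cH:4][c:9]([cH:1]cc1)[O:7][C:2](C)([CH:8]=[CH2:3])C)=S>>[CH2:3]([CH:8]=[C:2](C)C)[C@@H:4]1[C:9]([CH:1]=CC=[C:10]1/C(=N/NC(=S)N1CCOCC1)C)=[O:7]`. What happens here is a Claisen rearrangement of an allyl aryl ether. The forecaster thought first of the ring and reasoned that the barrier would have to pay for the loss of its pi system.

What can be read off the drawings? In the reactant, O7 links the ring atom C9 to C2, and C2 carries two methyl groups and the vinyl unit made of C8 and C3. C4 is the ring carbon between C9 and C10, and it bears one hydrogen on both sides. In the product, C3 is bonded to C4, C2 and O7 are no longer bonded, C8-C2 and O7-C9 are double bonds, C3-C8 is a single bond, and the ring is no longer aromatic.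

What would the two methyl groups do? The forecaster reasoned that they would weaken the carbon-oxygen bond. It argued that they would stabilise the developing allyl fragment. The forecaster concluded that these effects should bring the barrier down. The forecaster judged that the group on C10 should have a small effect on the barrier.

And the distances at the saddle point? The same methyl groups should make the transition state looser and more dissociative. The forecaster expected cleavage to run ahead of bond formation, so C2-O7 should be strongly stretched. The forecaster reasoned that C3-C4 should stay long because the ring would resist giving up its pi system. It argued that the fragment would be stabilised early.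

What kind of numbers can answer this? Both energies and geometries are those of a neural network potential, OrbMol v2. Counting starts at the path's first minimum, in gas-phase electronic energy.

What is the barrier? The reactant faces a 31.9 kcal/mol barrier. The blind guess of 31.0 kcal/mol for the barrier proved 0.9 kcal/mol too low. The barrier rests on a single initial conformer.

And the balance between the two sides? The computation yields a 6.0 kcal/mol reaction energy between the path's two minima.

How far have the bonds changed at the saddle point? That question needs a scale. GFN2-xTB supplied the Wiberg bond orders.

Take the ring bonds at C4: the calculation returns a C9-C4 bond order of 1.20 at the saddle and a C10-C4 bond order of 1.23. Around C9 there stand an O7-C9 bond order of 1.45 and a C9-C1 bond order of 1.18. The allyl unit shows a C8-C2 bond order of 1.41 and a C3-C8 bond order of 1.48.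

What of the two bonds that form and break? Their values are a C3-C4 bond order of 0.34 and a C2-O7 bond order of 0.25.

Bond orders are one measure, and distances are another. Set side by side, the computed structures show C3-C4 measuring 1.57 Å at the path's product end and a C3-C4 distance of 2.17 Å at the saddle point. The forecast of 2.50 Å for C3-C4 lay 0.33 Å too long.

Now the carbon-oxygen bond. Its two computed values are a C2-O7 distance of 1.46 Å at the start of the path and a C2-O7 distance of 2.15 Å at the transition state. The forecast of 2.40 Å for C2-O7 proved 0.25 Å too long. The potential was fitted to ωB97M-V/def2-TZVPD. To match DFT on like steps, the energy of the saddle point was lowered by three tenths of a kcal/mol.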